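The structures as drawn, `CC[N:1]=[N+:7]=[N-:9].C[C:4](C)=[CH:6]OC(F)(F)F>>CC[N:1]1[N:7]=[N:9][C:4](C)(C)[C@H:6]1OC(F)(F)F`, place an ethyl group on N1 of the azide, at the opposite end of the three-nitrogen chain from the terminal N9. In the alkene, C4 bears two methyl groups, and C6 bears one hydrogen and a trifluoromethoxy group attached through its oxygen.

As drawn, from left to right, this step is a 1,3-dipolar cycloaddition of an azide to an alkene.

Two bonds form, N1-C6 and N9-C4. C6-C4 drops to a single bond, as does N1-N7. The product `CCN1N=NC(C)(C)[C@H]1OC(F)(F)F` holds a ring of five atoms.

From the structures one would expect the trifluoromethyl group to damp the donor strength of the oxygen on C6, and that should raise the barrier. The forecaster reasoned that the methyl groups on C4 would hinder the approach of N9 more than they would help electronically. The forecaster pictured two new sigma bonds replacing a carbon-carbon pi bond and the azide pi system, and it thought the methyl groups would take back part of that gain. The step should be exothermic on that account.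

Turning to the height of the climb, here the level is ωB97M-V/def2-TZVP//B3LYP-D3(BJ)/def2-SVP in the gas phase, energies are told in electronic energy and a barrier is measured from the separated molecules, save where something else is named. The calculation arrives at a barrier of 21.4 kcal/mol in electronic energy above the separated molecules at ωB97M-V/def2-TZVP//B3LYP-D3(BJ)/def2-SVP in the gas phase. The blind forecast of 22.0 kcal/mol for the barrier in electronic energy above the separated molecules at ωB97M-V/def2-TZVP//B3LYP-D3(BJ)/def2-SVP in the gas phase came out 0.6 kcal/mol too high, which counts as a hit.

Other kinds of energy can be quoted for the same saddle point. Zero-point energy is the vibrational energy that every molecule retains in its lowest quantum state. With it included, the barrier stands as a barrier of 22.3 kcal/mol in electronic energy with zero-point energy above the separated molecules at ωB97M-V/def2-TZVP//B3LYP-D3(BJ)/def2-SVP in the gas phase. Enthalpy comes next, with a barrier of 21.8 kcal/mol in enthalpy above the separated molecules at ωB97M-V/def2-TZVP//B3LYP-D3(BJ)/def2-SVP in the gas phase. Free energy enters with a barrier of 35.6 kcal/mol in free energy (harmonic, 1 atm) above the separated molecules at ωB97M-V/def2-TZVP//B3LYP-D3(BJ)/def2-SVP in the gas phase. At B3LYP-D3(BJ)/def2-SVP in the gas phase, free energy (harmonic, 1 atm) in place of electronic energy raises the barrier, counted from the separated molecules, by 14.2 kcal/mol. Treating the low modes separately brings a barrier of 36.2 kcal/mol in free energy (low modes after Grimme, 1 atm) above the separated molecules at ωB97M-V/def2-TZVP//B3LYP-D3(BJ)/def2-SVP in the gas phase. A change of standard state brings a barrier of 33.7 kcal/mol in free energy (harmonic, 1 M) above the separated molecules at ωB97M-V/def2-TZVP//B3LYP-D3(BJ)/def2-SVP in the gas phase. With both the low-mode treatment and that standard state comes a barrier of 34.3 kcal/mol in free energy (low modes after Grimme, 1 M) above the separated molecules at ωB97M-V/def2-TZVP//B3LYP-D3(BJ)/def2-SVP in the gas phase.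

Now the level of theory. With the saddle point and the minima on both sides kept as optimised at B3LYP-D3(BJ)/def2-SVP, the barrier in electronic energy above the separated molecules in the gas phase comes to 14.6 kcal/mol at B3LYP-D3(BJ)/def2-SVP, 13.9 kcal/mol at B3LYP-D3(BJ)/6-31G(d), 14.8 kcal/mol at PBE0-D3(BJ)/def2-SVP, 18.8 kcal/mol at ωB97X-D/def2-SVP and 21.4 kcal/mol at ωB97M-V/def2-TZVP. Set against B3LYP-D3(BJ)/def2-SVP, ωB97X-D/def2-SVP//B3LYP-D3(BJ)/def2-SVP raises the barrier, counted from the separated molecules, by 4.2 kcal/mol; both barriers are in electronic energy in the gas phase. Set against B3LYP-D3(BJ)/def2-SVP, PBE0-D3(BJ)/def2-SVP//B3LYP-D3(BJ)/def2-SVP moves the barrier, counted from the separated molecules, by 0.2 kcal/mol: the two values count as about the same; both barriers are in electronic energy in the gas phase. Set against B3LYP-D3(BJ)/def2-SVP, B3LYP-D3(BJ)/6-31G(d)//B3LYP-D3(BJ)/def2-SVP moves the barrier, counted from the separated molecules, by 0.7 kcal/mol: the two values count as about the same; both barriers are in electronic energy in the gas phase.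

The continuum media come last. The barrier, counted from the separated molecules, rises by 2.2 kcal/mol on the way from the gas phase into a conductor-like polarizable continuum model of acetonitrile, at B3LYP-D3(BJ)/def2-SVP, in electronic energy, while the barrier, counted from the separated molecules, moves by 0.7 kcal/mol on the way from the gas phase into the SMD (solvation model based on density) continuum model of acetonitrile, at B3LYP-D3(BJ)/def2-SVP, in electronic energy: the two values count as about the same. The barrier, counted from the separated molecules, rises by 1.2 kcal/mol on the way from the gas phase into a conductor-like polarizable continuum model of toluene, at B3LYP-D3(BJ)/def2-SVP, in electronic energy, while the barrier, counted from the separated molecules, moves by 0.1 kcal/mol on the way from the gas phase into the SMD (solvation model based on density) continuum model of toluene, at B3LYP-D3(BJ)/def2-SVP, in electronic energy: the two values count as about the same.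

The step ends with a reaction energy of -31.4 kcal/mol in electronic energy between the minima at the two ends of the path at ωB97M-V/def2-TZVP//B3LYP-D3(BJ)/def2-SVP in the gas phase. It also carries a reaction energy of -25.3 kcal/mol in electronic energy between the minima at the two ends of the path at B3LYP-D3(BJ)/def2-SVP in the gas phase. The separated molecules yield a reaction energy of -36.8 kcal/mol in electronic energy between the separate, relaxed molecules of the two sides at ωB97M-V/def2-TZVP//B3LYP-D3(BJ)/def2-SVP in the gas phase. The blind forecast of -25.0 kcal/mol for the reaction energy in electronic energy between the separate, relaxed molecules of the two sides at ωB97M-V/def2-TZVP//B3LYP-D3(BJ)/def2-SVP in the gas phase came out 11.8 kcal/mol too high.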